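`CO[C:5](=[CH2:4])[O:3][CH2:6]/[CH:1]=[CH:7]/OC(C)C`

I start with the ring. Six atoms take part: C5, O3, C6, C1, C7 and C4. At the saddle point these reacting atoms form a ring of six, and its shape is a boat.

Now the molecule itself, `CO[C:5](=[CH2:4])[O:3][CH2:6]/[CH:1]=[CH:7]/OC(C)C`. C5 carries a methoxy group, a double bond to the methylene C4, and the oxygen O3. O3 is tied to the methylene C6. C6 is bonded to C1, and C1 is double-bonded to C7, which carries the isopropoxy group. The two ends, C4 and C7, are unbonded in the reactant.

I go round the ring bond by bond. C4-C7 forms. O3-C6 breaks. C5-O3 rises to a double bond, which makes a methyl ester. C6-C1 rises to a double bond, which leaves a vinyl group. C4-C5 drops to a single bond. C1-C7 drops to a single bond. I check the result against `CO[C:5]([CH2:4][C@H:7](OC(C)C)[CH:1]=[CH2:6])=[O:3]`. C7 is now a stereocentre with four different neighbours. Good, the bookkeeping closes.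

The saddle point and the minima on both sides were optimised at B3LYP-D3(BJ)/def2-SVP. Every other level is a single point on those structures. What does each of the other levels do to the barrier? How high is the barrier at each of them?

I fix the convention: unless something else is named, an energy here is an electronic energy at B3LYP-D3(BJ)/def2-SVP in the gas phase, and a barrier is counted from the reactant at its lowest located minimum.

Shifts come before absolute heights. I take the two basis sets with one functional name, then the next name. In the calculation, going from B3LYP-D3(BJ)/def2-SVP to M06-2X/6-31G(d)//B3LYP-D3(BJ)/def2-SVP, in electronic energy in the gas phase, raises the barrier, counted from the reactant at its lowest located minimum, by 8.2 kcal/mol. With the other basis set, going from B3LYP-D3(BJ)/def2-SVP to M06-2X/6-311+G(d,p)//B3LYP-D3(BJ)/def2-SVP, in electronic energy in the gas phase, raises the barrier, counted from the reactant at its lowest located minimum, by 7.7 kcal/mol. Next name: going from B3LYP-D3(BJ)/def2-SVP to PBE0-D3(BJ)/def2-SVP//B3LYP-D3(BJ)/def2-SVP, in electronic energy in the gas phase, raises the barrier, counted from the reactant at its lowest located minimum, by 3.8 kcal/mol. Likewise, going from B3LYP-D3(BJ)/def2-SVP to PBE0-D3(BJ)/def2-TZVP//B3LYP-D3(BJ)/def2-SVP, in electronic energy in the gas phase, raises the barrier, counted from the reactant at its lowest located minimum, by 3.2 kcal/mol. One level remains: going from B3LYP-D3(BJ)/def2-SVP to ωB97X-D/6-311+G(d,p)//B3LYP-D3(BJ)/def2-SVP, in electronic energy in the gas phase, raises the barrier, counted from the reactant at its lowest located minimum, by 5.4 kcal/mol.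

Now the heights themselves. The computed reference is an 18.0 kcal/mol barrier in electronic energy above the reactant at its lowest located minimum at B3LYP-D3(BJ)/def2-SVP in the gas phase. The single points then give a 26.2 kcal/mol barrier in electronic energy above the reactant at its lowest located minimum at M06-2X/6-31G(d)//B3LYP-D3(BJ)/def2-SVP in the gas phase. Beside it stands a 25.7 kcal/mol barrier in electronic energy above the reactant at its lowest located minimum at M06-2X/6-311+G(d,p)//B3LYP-D3(BJ)/def2-SVP in the gas phase. Then I note a 21.7 kcal/mol barrier in electronic energy above the reactant at its lowest located minimum at PBE0-D3(BJ)/def2-SVP//B3LYP-D3(BJ)/def2-SVP in the gas phase. Its partner is a 21.2 kcal/mol barrier in electronic energy above the reactant at its lowest located minimum at PBE0-D3(BJ)/def2-TZVP//B3LYP-D3(BJ)/def2-SVP in the gas phase. The list ends with a 23.3 kcal/mol barrier in electronic energy above the reactant at its lowest located minimum at ωB97X-D/6-311+G(d,p)//B3LYP-D3(BJ)/def2-SVP in the gas phase.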